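`C/[CH:4]=[C:8](C)\[C:5](C)=[CH:3]\O`

The question: what difference do two kinds of calculation on one set of geometries make to the barrier of this ring closure, where does the step stand among its like, and what allowance does a next step of its kind need?

A hydroxyl group and one hydrogen stand on C3, a methyl group and one hydrogen on C4, and the neighbouring carbons C5 and C8 bear one methyl group each: `C/[CH:4]=[C:8](C)\[C:5](C)=[CH:3]\O>>C[C@H:4]1[C:8](C)=[C:5](C)[C@H:3]1O`. The steps of one class all share one pattern of changing bonds between the same elements; in this step a carbon-carbon bond forms, a carbon-carbon single bond becomes a double bond and two carbon-carbon double bonds become single bonds; the members are steps that start from one molecule, taken from a public data set and computed anew. Of a structure only the changing bonds, and which of them have an atom in common, decide on membership; 10 non-hydrogen atoms is the largest member's size.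

The reactant is an open-chain dienol: the carbons C4, C8, C5 and C3 form a chain in which the double bonds C8-C4 and C5-C3 are joined through the single bond C5-C8. The new bond C3-C4 joins the two ends of this chain, so a ring closes. At the saddle point the reacting atoms form a ring of four atoms. C5-C3 drops to a single bond, C8-C4 drops to a single bond, and C5-C8 rises to a double bond.

The product is a cyclobutene, with a ring of four carbons. In it, C3 bears the hydroxyl group and one hydrogen on a saturated ring carbon, and C4 bears the methyl group and one hydrogen on another.

Both barriers are electronic energies in the gas phase, counted from the minimum at the reactant end of the path, on geometries from B3LYP-D3(BJ)/def2-SVP. From M06-2X/def2-TZVP to ωB97M-V/def2-TZVP this step's barrier goes from 38.6 kcal/mol to 37.1 kcal/mol: by -1.5 kcal/mol. Eight of ten of the 388 steps of its class computed alike show a move between -1.9 kcal/mol and -1.1 kcal/mol, with a median of -1.5 kcal/mol: this step lies inside that span. For a next step computed alike expect the barrier at ωB97M-V/def2-TZVP within 0.4 kcal/mol of its barrier at M06-2X/def2-TZVP plus the class's median: of the steps counted, eight of ten or more bear that out. For this step the sum of 38.6 kcal/mol and the median is 37.1 kcal/mol; the barrier at ωB97M-V/def2-TZVP is 37.1 kcal/mol, 0.0 kcal/mol away, within the allowance; without the median the distance is 1.5 kcal/mol. This step belongs to the 388 steps counted.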